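`O=[N:2][CH2:9]C[CH:1]=[O:3]`

Let us start with the bonds. C9-C1 forms, N2-O3 forms, C9-N2 breaks, and C1-O3 drops to a single bond. We draw the reactant `O=[N:2][CH2:9]C[CH:1]=[O:3]` on the left and the product `O=[N:2][O:3][CH:1]1C[CH2:9]1` on the right.

In the reactant, N2 of the nitroso group is bonded to the methylene carbon C9. One further methylene carbon links C9 to the aldehyde carbon C1, and C1 carries the double bond to O3. In the product, the nitroso nitrogen is attached to O3, and the carbon chain has closed on itself: as drawn, the product holds a ring of three carbons, with the oxygen substituent on C1. The nitroso group keeps its own oxygen throughout.

At the saddle point the reacting atoms C9, N2, O3 and C1 form a ring of four atoms. All four changes belong to this one step, and there is one saddle point to talk about.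

What do we want to know? How high is the barrier of such an exchange? Where does the product lie against the reactant? And how does each answer depend on the level at which we ask?

Before any energy goes on the board we fix our convention: what follows is electronic energy at B3LYP-D3(BJ)/def2-SVP in the gas phase wherever nothing else is named, with each barrier counted from the minimum at the reactant end of the path. The saddle point and the minima on both sides were optimised there, and every other level is a single point on those geometries.

For the climb, the geometry's own level yields a barrier of 50.3 kcal/mol in electronic energy above the minimum at the reactant end of the path at B3LYP-D3(BJ)/def2-SVP in the gas phase. For the balance of the step we write down an 18.5 kcal/mol reaction energy in electronic energy between the minima at the two ends of the path at B3LYP-D3(BJ)/def2-SVP in the gas phase.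

Now we turn to the nearest neighbour by name on our list. The calculation then gives a barrier of 50.5 kcal/mol in electronic energy above the minimum at the reactant end of the path at B3LYP/def2-SVP//B3LYP-D3(BJ)/def2-SVP in the gas phase. Set side by side, at B3LYP-D3(BJ)/def2-SVP, in electronic energy, the D3(BJ) dispersion term moves the barrier, counted from the minimum at the reactant end of the path, by 0.2 kcal/mol, which counts as about the same. The product side comes out as an 18.1 kcal/mol reaction energy in electronic energy between the minima at the two ends of the path at B3LYP/def2-SVP//B3LYP-D3(BJ)/def2-SVP in the gas phase.

Next on our list is a level with another name in both parts. Here we find a barrier of 57.6 kcal/mol in electronic energy above the minimum at the reactant end of the path at M06-2X/def2-TZVP//B3LYP-D3(BJ)/def2-SVP in the gas phase. Set against our starting point, in electronic energy in the gas phase, the change from B3LYP-D3(BJ)/def2-SVP to M06-2X/def2-TZVP//B3LYP-D3(BJ)/def2-SVP raises the barrier, counted from the minimum at the reactant end of the path, by 7.3 kcal/mol. Beside it we note a 16.9 kcal/mol reaction energy in electronic energy between the minima at the two ends of the path at M06-2X/def2-TZVP//B3LYP-D3(BJ)/def2-SVP in the gas phase.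

One level remains. Its single points return a barrier of 57.2 kcal/mol in electronic energy above the minimum at the reactant end of the path at ωB97M-V/def2-TZVP//B3LYP-D3(BJ)/def2-SVP in the gas phase. The balance of the step is an 18.4 kcal/mol reaction energy in electronic energy between the minima at the two ends of the path at ωB97M-V/def2-TZVP//B3LYP-D3(BJ)/def2-SVP in the gas phase. As for the shift, in electronic energy in the gas phase, the change from B3LYP-D3(BJ)/def2-SVP to ωB97M-V/def2-TZVP//B3LYP-D3(BJ)/def2-SVP raises the barrier, counted from the minimum at the reactant end of the path, by 6.9 kcal/mol.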